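`C[N+:1]([B-:9](F)(F)[CH2:5][C:4](c1cccc(C#N)c1)=[CH2:2])=[CH2:8]>>C[N:1]([B:9](F)F)[CH2:8][CH2:2][C:4](c1cccc(C#N)c1)=[CH2:5]`

`C[N+:1]([B-:9](F)(F)[CH2:5][C:4](c1c(F)c(F)c(F)c(F)c1F)=[CH2:2])=[CH2:8]>>C[N:1]([B:9](F)F)[CH2:8][CH2:2][C:4](c1c(F)c(F)c(F)c(F)c1F)=[CH2:5]`

Each of the two reactions drawn here, read from left to right, is a transfer of the allyl group from boron to the imine carbon within the adduct of an allylborane with an imine, over a ring of six, giving an aminoborane.

The single change between the two reactions is the aryl group on C4: the 3-cyanophenyl member carries a benzene ring with one cyano group at a meta position, and the pentafluorophenyl member carries a benzene ring with fluorine on all five free positions. Everything else is drawn alike. In each reactant N1 is the imine nitrogen: it bears a methyl group, a double bond to the methylene carbon C8 and a bond to B9, with a formal plus charge on N1 and a formal minus charge on B9. B9 holds two fluorines and the allyl group, which is attached through C5 and runs on to C4 and the methylene carbon C2, with a double bond between C4 and C2.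

In both members the new bond C2-C8 forms and C5-B9 breaks. In the same step N1-C8 drops to a single bond, C2-C4 drops to a single bond and C4-C5 rises to a double bond. At the transition state the reacting atoms form a ring of six, a chair in both members. C4 keeps its three neighbours, C2, C5 and the aryl carbon, and stands next to C2, which gains a bond, and next to C5, which loses one.

Each product is an aminoborane: N1 holds the methyl group, C8 and B9, which keeps its two fluorines, and no formal charges remain. The chain from N1 runs through C8 and C2 to C4, which bears the aryl group and a double bond to the methylene carbon C5.

The geometries come from B3LYP-D3(BJ)/def2-SVP for both kinds of energy, the harmonic frequencies from the same level; two barriers that lie 1.0 kcal/mol or less apart count as too close to call; either member's barrier starts from the reactant at its lowest located minimum; every barrier below is computed at B3LYP-D3(BJ)/def2-SVP in the gas phase; to get the zero-point-corrected energy, the harmonic vibrations' zero-point energy is added to the electronic energy.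

In electronic energy, the 3-cyanophenyl member has a barrier of 4.7 kcal/mol and the pentafluorophenyl member one of 7.1 kcal/mol; the gap is 2.4 kcal/mol, and the lower barrier is the 3-cyanophenyl member's.

In the zero-point-corrected energy the barrier is 5.0 kcal/mol for the 3-cyanophenyl member and 7.4 kcal/mol for the pentafluorophenyl member, a gap of 2.4 kcal/mol with the 3-cyanophenyl member as the lower.

The 3-cyanophenyl member's barrier moves by +0.3 kcal/mol from electronic energy to the zero-point-corrected energy, the pentafluorophenyl member's by +0.3 kcal/mol; the gap, the pentafluorophenyl member's barrier less the 3-cyanophenyl member's, stays at +2.4 kcal/mol: unchanged to the tenth.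

With 182 pairs of 134 reactions of this class counted, the same change of the kind of energy moves a barrier by 0.3 kcal/mol in the median and a pair's gap by 0.1 kcal/mol, sizes without sign; eight of ten gaps move by 0.2 kcal/mol or less; taken over the 117 pairs whose gap is called in electronic energy: the same order in the zero-point-corrected energy in 113, the other order in none, too close to call in 4; the class's count takes in this pair too.

Turning to a further pair of the class, the estimate of the gap in the zero-point-corrected energy is the gap in electronic energy, to within 0.2 kcal/mol in eight cases of ten; a barrier by itself moves by 0.3 kcal/mol in the median, at least twice as far as a gap (0.1 kcal/mol); how true the harmonic treatment is lies outside these numbers.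

With 0.0 kcal/mol, the move of this pair's gap lies within the allowance of 0.2 kcal/mol; the pair's order holds: the 3-cyanophenyl member has the lower barrier in electronic energy and in the zero-point-corrected energy.

How often such an estimate holds was counted on some computed cases of the class; for further cases it may hold less often.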